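In `CC(=O)c1ccc(/[CH:5]=[CH:2]\[CH2:6][SiH3:9])cc1>>CC(=O)c1ccc([C@H:5]([CH:2]=[CH2:6])[SiH3:9])cc1`, the silyl group sits on the methylene carbon C6, next to C2, while C5, at the other end of the drawn double bond, bears the benzene ring, whose acetyl group stands at the opposite ring position. In the product C5 carries both the silyl group and the ring, and C6 is a terminal methylene end. Si9-C6 breaks and Si9-C5 forms. C2-C5 drops to a single bond, and C6-C2 rises to a double bond. As drawn, from left to right, this step is a 1,3-silyl shift of an allylsilane.

How high is the saddle point that joins these two structures? How much does that height depend on the kind of energy quoted, and on the place from which it is counted? And where does the step end, relative to its start?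

Throughout, barriers are counted from the reactant at its lowest located minimum; unless something else is named they are given in electronic energy, in the gas phase, at ωB97M-V/def2-TZVP//B3LYP-D3(BJ)/def2-SVP. On that footing the step has a barrier in electronic energy above the reactant at its lowest located minimum at ωB97M-V/def2-TZVP//B3LYP-D3(BJ)/def2-SVP in the gas phase that comes to 47.8 kcal/mol. The zero-point term comes next on the ladder of energies, with a barrier in electronic energy with zero-point energy above the reactant at its lowest located minimum at ωB97M-V/def2-TZVP//B3LYP-D3(BJ)/def2-SVP in the gas phase that comes to 46.7 kcal/mol. Going from electronic energy to electronic energy with zero-point energy at B3LYP-D3(BJ)/def2-SVP in the gas phase lowers the barrier, counted from the reactant at its lowest located minimum, by 1.1 kcal/mol. The enthalpy rung carries a barrier in enthalpy above the reactant at its lowest located minimum at ωB97M-V/def2-TZVP//B3LYP-D3(BJ)/def2-SVP in the gas phase that comes to 46.4 kcal/mol. For free energy the saddle point stands at a barrier in free energy (harmonic, 1 atm) above the reactant at its lowest located minimum at ωB97M-V/def2-TZVP//B3LYP-D3(BJ)/def2-SVP in the gas phase that comes to 47.6 kcal/mol. Going from electronic energy to free energy (harmonic, 1 atm) at B3LYP-D3(BJ)/def2-SVP in the gas phase moves the barrier, counted from the reactant at its lowest located minimum, by 0.2 kcal/mol, which counts as about the same.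

The treatment of low modes after Grimme gives each vibration an entropy between that of a harmonic oscillator and that of a free rotor, nearer the rotor the softer the vibration, while zero-point energy and enthalpy stay harmonic. With that treatment the calculation arrives at a barrier in free energy (low modes after Grimme, 1 atm) above the reactant at its lowest located minimum at ωB97M-V/def2-TZVP//B3LYP-D3(BJ)/def2-SVP in the gas phase that comes to 47.3 kcal/mol. Under the second standard state stand a barrier in free energy (harmonic, 1 M) above the reactant at its lowest located minimum at ωB97M-V/def2-TZVP//B3LYP-D3(BJ)/def2-SVP in the gas phase that comes to 47.6 kcal/mol and a barrier in free energy (low modes after Grimme, 1 M) above the reactant at its lowest located minimum at ωB97M-V/def2-TZVP//B3LYP-D3(BJ)/def2-SVP in the gas phase that comes to 47.3 kcal/mol.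

The step has one reactant, so the question of the zero concerns its minima alone. Every number so far counts from the lowest of them. The minimum at the reactant end of the path is a second starting point, and from it the calculation gives a barrier in electronic energy above the minimum at the reactant end of the path at ωB97M-V/def2-TZVP//B3LYP-D3(BJ)/def2-SVP in the gas phase that comes to 47.1 kcal/mol.

The path closes with a reaction energy in electronic energy between the minima at the two ends of the path at B3LYP-D3(BJ)/def2-SVP in the gas phase that comes to 4.1 kcal/mol. The step ends with a reaction energy in electronic energy between the minima at the two ends of the path at ωB97M-V/def2-TZVP//B3LYP-D3(BJ)/def2-SVP in the gas phase that comes to 2.8 kcal/mol.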